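`CC(C)(C1CCCC1)[c:6]1[n:4][s:5][c:1](=O)[o:2]1`

Two bonds have to break, C6-O2 and S5-C1, and both lie in the ring of the reactant. Nothing new has to be joined. The step as drawn is `CC(C)(C1CCCC1)[c:6]1[n:4][s:5][c:1](=O)[o:2]1>>CC(C)(C1CCCC1)[C:6]#[N+:4][S-:5].O=[C:1]=[O:2]`.

As drawn, from left to right, this step is a loss of carbon dioxide from a 1,3,4-oxathiazol-2-one to a nitrile sulfide.

The reactant carries a five-membered ring, and a carbon with two methyl groups and a cyclopentyl ring is attached to it. In that ring, C6 bears this carbon substituent and is bonded to N4 and O2, while C1 carries the exocyclic oxygen and is bonded to S5 and O2. With both bonds gone, C6, N4 and S5 make up one chain, and C1 departs with its two oxygens as carbon dioxide. On the product side, C6-N4 is drawn as a triple bond, with the positive charge on N4 and the negative charge on S5, and C1-O2 is drawn as a double bond.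

Three questions now stand open. How high is the saddle point between these two ends? What becomes of that height when the kind of energy changes? And where does the step lead?

A height needs a convention. Here, the level is ωB97M-V/def2-TZVP//B3LYP-D3(BJ)/def2-SVP in the gas phase and the energies are given in electronic energy, unless something else is named; a barrier is counted from the reactant at its lowest located minimum. The calculation finds a barrier in electronic energy above the reactant at its lowest located minimum at ωB97M-V/def2-TZVP//B3LYP-D3(BJ)/def2-SVP in the gas phase that comes to 36.5 kcal/mol. Every other kind of energy starts from that bare figure.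

What do the vibrations of the molecule bring in? Zero-point energy is the vibrational energy that a molecule keeps even at absolute zero. With it included, the saddle point stands at a barrier in electronic energy with zero-point energy above the reactant at its lowest located minimum at ωB97M-V/def2-TZVP//B3LYP-D3(BJ)/def2-SVP in the gas phase that comes to 34.5 kcal/mol.

The thermal terms come next. Enthalpy gives a barrier in enthalpy above the reactant at its lowest located minimum at ωB97M-V/def2-TZVP//B3LYP-D3(BJ)/def2-SVP in the gas phase that comes to 35.0 kcal/mol. Free energy brings a barrier in free energy (harmonic, 1 atm) above the reactant at its lowest located minimum at ωB97M-V/def2-TZVP//B3LYP-D3(BJ)/def2-SVP in the gas phase that comes to 33.8 kcal/mol. At the geometry level, going from electronic energy to free energy (harmonic, 1 atm) at B3LYP-D3(BJ)/def2-SVP in the gas phase lowers the barrier, counted from the reactant at its lowest located minimum, by 2.7 kcal/mol.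

What does the treatment of the low modes do to the free energy? The computed figure with that treatment is a barrier in free energy (low modes after Grimme, 1 atm) above the reactant at its lowest located minimum at ωB97M-V/def2-TZVP//B3LYP-D3(BJ)/def2-SVP in the gas phase that comes to 33.8 kcal/mol.

And the standard state? With the standard state changed, the two treatments show a barrier in free energy (harmonic, 1 M) above the reactant at its lowest located minimum at ωB97M-V/def2-TZVP//B3LYP-D3(BJ)/def2-SVP in the gas phase that comes to 33.8 kcal/mol and a barrier in free energy (low modes after Grimme, 1 M) above the reactant at its lowest located minimum at ωB97M-V/def2-TZVP//B3LYP-D3(BJ)/def2-SVP in the gas phase that comes to 33.8 kcal/mol.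

That leaves the end of the path. The step has a 14.7 kcal/mol reaction energy in electronic energy between the minima at the two ends of the path at ωB97M-V/def2-TZVP//B3LYP-D3(BJ)/def2-SVP in the gas phase. It also has a 7.9 kcal/mol reaction energy in electronic energy between the minima at the two ends of the path at B3LYP-D3(BJ)/def2-SVP in the gas phase.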